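A: The forecaster could see the drawn structures and the bonds that change. It could see no number of the calculation. Here is what it had: `c1n2c(sc1)n[c:9](c2/C=N/N1CCN(C1=O)C(c1ccccc1)=O)[Cl:2].C1CCC[NH:1]1>>c1(ccccc1)C(=O)N1CCN(/N=C/c2n3c(n[c:9]2[NH+:1]2CCCC2)scc3)C1=O.[Cl-:2]`

B: What can be read off that drawing?

A: In the reactants C9 carries Cl2, and N1 carries one hydrogen in the pyrrolidine ring. In the products N1 is bonded to C9 and bears a positive formal charge, and Cl2 is a chloride anion. C9-N1 forms and C9-Cl2 breaks.

A: The drawing shows an attack by a neutral amine on a chlorine-bearing heteroaryl carbon.

B: What did the forecaster reason from those structures?

A: The forecaster reasoned that with no base present the step would have to build up separated charge in the gas phase. It expected that separation to be costly. It thought a neighbouring ring nitrogen could accept negative charge, and it thought the side chain could help. It judged the electron-rich fused ring a poor electrophile.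

B: And the amine?

A: The forecaster judged the amine a good nucleophile. It concluded that poorly compensated charge would make the barrier costly even so.

B: What did it expect of the two bonds at the transition state?

A: The forecaster reasoned that chloride would leave only with substantial bonding from the amine. It expected C9-N1 to be only somewhat longer than a finished bond. It expected C9-Cl2 to be clearly stretched. It thought much of the chloride's charge would be developed there.

B: Now the calculation. What stands behind it?

A: Geometries and energies were obtained with OrbMol v2, which is a neural network potential. Energies are gas-phase free energy (298 K, 1 atm, Grimme's treatment of low modes), measured from the partners' complex.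

B: How high is the step?

A: The computation finds a barrier of 24.5 kcal/mol. The blind guess of 38.0 kcal/mol for the barrier came out 13.5 kcal/mol too high. The barrier starts from one conformer and arrangement of the partners, and a lower one is not ruled out.

B: And overall?

A: Overall this step has a reaction energy of -19.6 kcal/mol, from the first minimum to the last, where the products remain together as an ion pair.

B: Now the two bonds.

A: GFN2-xTB yielded both the charges and the Wiberg bond orders.

B: How far has each come?

A: Here stand a C9-N1 bond order of 0.45 in the transition structure and a C9-Cl2 bond order of 0.92.

B: And the forming bond in ångström?

A: The computed structure shows C9-N1 measuring 1.86 Å at the saddle. The guess of 1.65 Å for C9-N1 came out 0.21 Å too short.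

B: And in the product?

A: There the computation returns C9-N1 at 1.44 Å at the end of the path.

B: The bond to chlorine?

A: Next comes C9-Cl2 measuring 1.70 Å at the path's reactant end. Then comes C9-Cl2 measuring 1.79 Å in the transition state. The guess of 2.30 Å for C9-Cl2 turned out 0.51 Å too long. The potential aims to copy ωB97M-V/def2-TZVPD. The energy of the saddle point was lowered by three tenths of a kcal/mol, to agree with DFT on similar steps.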